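I start with the groups on the ring: the substrate is a furan with three hydroxyl groups on neighbouring carbons and a hydrogen on the remaining one, and the reaction is `O[c:3]1o[cH:6][c:4](O)[c:5]1O>>O[C@:3]12O[C@H:6]1[C:4](O)=[C:5]2O`. The steps classed with this one are steps that start from one molecule, taken from a public data set and computed anew; they share one pattern of bonds with it: a carbon-carbon bond forms, an aromatic carbon-carbon bond becomes a double bond, two aromatic carbon-carbon bonds become single bonds and two aromatic carbon-oxygen bonds become single bonds. Of a structure only the changing bonds, and which of them have an atom in common, decide on membership; 10 non-hydrogen atoms is the largest member's size.

Now the atoms of this case. C3 stands beside the ring oxygen and carries a hydroxyl group. C6, on the other side of that oxygen, carries a hydrogen. The remaining two ring carbons, C5 and C4, each carry a hydroxyl group, with C5 bonded to C3 and C4 bonded to C6. With localised bonds, the ring of the reactant has two carbon-carbon double bonds, C3-C5 and C4-C6, joined by the single bond C5-C4. C3 and C6 have no bond to each other in the reactant, and this pair must join: C3-C6 forms. C3-C5 drops to a single bond, C4-C6 drops to a single bond, and C5-C4 rises to a double bond. The product is a bicycle: a three-membered ring holding the oxygen, fused to a four-membered carbon ring that carries the double bond. The new C3-C6 bond is the edge that the two rings share. C3 now bears its hydroxyl group on a saturated ring-fusion carbon, C6 bears its hydrogen on the other, and the drawing gives both as stereocentres. C4 and C5 hold their hydroxyl groups as an enediol.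

The two barriers told here count from the minimum at the reactant end of the path; in this class one molecule passes through the saddle point; all at B3LYP-D3(BJ)/def2-SVP, geometries and harmonic frequencies too, as an ideal gas at 298.15 K and 1 atm. Zero-point energy, thermal enthalpy and entropy all change on the way up; the first two changes, and minus the temperature times the third, make the electronic barrier a free energy of activation. This step has an electronic barrier of 80.1 kcal/mol; in free energy it stands at 79.1 kcal/mol: a correction of -1.0 kcal/mol. -2.7 kcal/mol is the median correction over 57 of the class's steps, and -3.5 kcal/mol to -1.8 kcal/mol holds four in five of them; the step told here lies over that range. Taking 2.7 kcal/mol off the electronic barrier of each of these steps gave the one in free energy to within 0.9 kcal/mol in at least four cases in five: the margin to keep. For this step the median correction gives 77.4 kcal/mol, the computed barrier 79.1 kcal/mol: a gap of 1.7 kcal/mol, outside the margin.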